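`C/[CH:5]=[CH:6]/[CH:3]=[CH2:1].N#CCOC(=O)[CH:9]=[CH2:8]`

What happens to the barrier of this cycloaddition when the methyl group on C5 of the diene is replaced by a chlorine atom?

Start with what the drawings show. The methyl member is `C/[CH:5]=[CH:6]/[CH:3]=[CH2:1].N#CCOC(=O)[CH:9]=[CH2:8]>>C[C@H:5]1[CH:6]=[CH:3][CH2:1][CH2:8][C@@H:9]1C(=O)OCC#N`. The diene there is `[CH2:1]=[CH:3]/[CH:6]=[CH:5]/C`; in the chloro member it is `[CH2:1]=[CH:3]/[CH:6]=[CH:5]/Cl`. Both dienes meet the same acrylate ester, `[CH2:8]=[CH:9]C(=O)OCC#N`, whose ester group sits on C9 and whose alkoxy part carries a cyano group. The group that varies sits directly on a reacting atom: C5 is a diene terminus and gains a bond to C9, and the other terminus, C1, gains a bond to C8. C1-C8 and C5-C9 are the new bonds, C3-C6 rises to a double bond, and C1-C3, C6-C5 and C8-C9 drop to single bonds. So a ring of six atoms closes, with the varied group and the ester group on neighbouring carbons, C5 and C9. The products are `C[C@H]1C=CCC[C@@H]1C(=O)OCC#N` and `N#CCOC(=O)[C@@H]1CCC=C[C@H]1Cl`.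

From the structures alone, a forecaster reasoned as follows. The forecaster reasoned that the ester and its cyano group would lower the empty orbital of the acrylate. It reasoned that the barrier would then depend on how well the diene could donate from its filled orbital. The forecaster expected the methyl group to raise that orbital and strengthen the interaction. It expected chlorine to pull the orbital down, with its lone pairs giving back only part of that. The forecaster concluded that the methyl member would have the lower barrier and that the chloro member would lie above it by a definite gap.

Now the two barriers. Energies are given in electronic energy at ωB97M-V/def2-TZVP//B3LYP-D3(BJ)/def2-SVP in the gas phase, unless something else is named, and a barrier is counted from the separated molecules. Each member's transition state is the exo one; the endo paths are not compared here. The blind forecast that the methyl member would have the lower barrier holds: the barrier in electronic energy above the separated molecules at ωB97M-V/def2-TZVP//B3LYP-D3(BJ)/def2-SVP in the gas phase for the chloro member, 15.5 kcal/mol, is higher than that for the methyl member, 14.1 kcal/mol. In the calculation, the barrier in electronic energy above the separated molecules at ωB97M-V/def2-TZVP//B3LYP-D3(BJ)/def2-SVP in the gas phase of the chloro member lies 1.4 kcal/mol above that of the methyl member. The blind forecast of 1.5 kcal/mol for the gap by which the methyl member would lie below the other, both barriers taken in electronic energy above the separated molecules at ωB97M-V/def2-TZVP//B3LYP-D3(BJ)/def2-SVP in the gas phase, came out 0.1 kcal/mol too large, which counts as a hit.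

Next, look inside the two transition states. Charges are IAO charges and bond orders are Wiberg bond orders in the IAO basis, at B3LYP-D3(BJ)/def2-SVP. Begin at the atom that carries the varied group, with its new bond to C9, and set it beside the bond at the far terminus. At the transition state of the methyl member, C5-C9 is less advanced than C1-C8, and at the transition state of the chloro member, C1-C8 is further along than C5-C9. As for the position along the path, the transition state is early in both members. The two members are about the same in the mean share of their change in bond order that the two forming bonds have made, the charge on C1, the charge on C8, the charge on C9 and the synchronicity, all at the transition state.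

Now return to the varied atom itself, where the charge on C5 at the transition state of the chloro member, -0.12 e, is more negative than that at the transition state of the methyl member, -0.06 e.

That leaves the end of the step, the closed ring, where the reaction energy in electronic energy between the separate, relaxed molecules of the two sides at ωB97M-V/def2-TZVP//B3LYP-D3(BJ)/def2-SVP in the gas phase for the methyl member, -46.1 kcal/mol, is higher than that for the chloro member, -47.9 kcal/mol.

Finally, one more pair of barriers to set beside the first: the barrier in electronic energy above the separated molecules at B3LYP-D3(BJ)/def2-SVP in the gas phase for the methyl member, 6.1 kcal/mol, is lower than that for the chloro member, 7.5 kcal/mol.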